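`C[C:13](=O)[CH2:3][NH:6][NH:1]C>>C/[N:1]=[NH+:6]/[CH2-:3].C[CH:13]=O` is the first reaction, and `C[C:2](=O)[CH2:4][C@H:5](O)[NH2:11]>>O[CH:5]=[CH2:4].C[C:2](=O)[NH2:11]` is the second reaction. Between the breakup of the hydrazinyl ketone and the breakup of the amino hydroxy ketone, which has the higher barrier in electronic energy, and do the two stay apart in free energy?

A sceptic counts atoms before anything else, and the count begins with the reactant of the first reaction. It is a methyl ketone. Its carbonyl carbon, C13, bears a methyl group and the carbonyl oxygen, and it is joined to the methylene carbon C3. C3 is bonded to N6, N6 carries one hydrogen and is bonded to N1, and N1 carries a methyl group and the named hydrogen H1. A hydrazine unit with one methyl group on it thus hangs from the methylene carbon.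

Each change can be checked bond by bond. C13-H1 forms. N1-H1 breaks, and C3-C13 breaks. N6-N1 rises to a double bond. Now trace H1: it starts on N1 and ends on C13. The carbonyl carbon ends with its methyl group, its oxygen and H1, which makes acetaldehyde. The nitrogen chain ends as a charged unit: C3 is a methylene end with a formal minus charge, N6 keeps its hydrogen and bears a formal plus charge, and N1 keeps its methyl group. The reactant drawing has no formal charge at all. At the saddle point the reacting atoms form a ring of five atoms: C13, C3, N6, N1 and H1.

The second reaction also starts from a methyl ketone. Its carbonyl carbon, C2, bears a methyl group and the carbonyl oxygen, and it is joined to the methylene carbon C4. C4 is bonded to C5, and C5 carries a hydroxyl group, the amino nitrogen N11 and one hydrogen, with its configuration drawn.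

The same check applies here. C2-N11 forms. C4-C2 breaks, and C5-N11 breaks. C5-C4 rises to a double bond. Trace N11: it starts on C5 and ends on C2, with both of its hydrogens. C2 ends with its methyl group, its oxygen and N11, which makes acetamide. C4 and C5 end as vinyl alcohol, with the hydroxyl group still on C5. No formal charge appears anywhere in this drawing. At the saddle point the reacting atoms form a ring of four atoms: C2, C4, C5 and N11.

Now hold the two drawings against each other. Both begin with a methyl ketone that has a methylene carbon beside its carbonyl group. In both, the bond between the carbonyl carbon and that methylene carbon breaks, and a new bond reaches the carbonyl carbon from an atom that began elsewhere in the chain. In each reaction one bond forms and two break. In both, the carbonyl oxygen stays where it is.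

They part in several ways. The atom that travels is a hydrogen in the first reaction and a nitrogen in the second. The first reactant has a nitrogen-nitrogen link, while the second has a hydroxyl group and an amino group on one carbon. The first reaction ends with formal charges in its drawing, and the second ends with none.

The bonds to hydrogen deserve a check of their own. In the hydrazinyl ketone they sit on the two methyl groups, on the methylene carbon and on both nitrogens. In the amino hydroxy ketone they sit on the methyl group, the methylene carbon, C5, the hydroxyl oxygen and the amino nitrogen.

For the pairing of the hydrazinyl ketone with the amino hydroxy ketone, in the first reaction a hydrogen is among the atoms whose bonds form or break, in the second reaction none is; both start from one molecule and end as more than one; the two are paired because their electronic barriers lie within 5.0 kcal/mol, their heavy atoms within three, they share no molecule and are not of one class. Each barrier is counted from the minimum at the reactant end of the path; all stand at ωB97M-V/def2-TZVP on geometries from B3LYP-D3(BJ)/def2-SVP in the gas phase. Zero-point and thermal terms come from a frequency calculation at B3LYP-D3(BJ)/def2-SVP, at 298.15 K. The barrier of the first reaction, kind by kind, in kcal/mol: 67.2 (electronic energy), 63.3 (with zero-point energy), 63.3 (enthalpy), 63.3 (free energy, harmonic, 1 atm), 63.5 (free energy, low modes after Grimme, 1 M). The barrier of the second reaction, kind by kind, in kcal/mol: 64.7 (electronic energy), 62.8 (with zero-point energy), 62.4 (enthalpy), 63.7 (free energy, harmonic, 1 atm), 63.4 (free energy, low modes after Grimme, 1 M). A move of the standard state from 1 atm to 1 M changes neither free-energy barrier: one species goes in and one saddle point comes out in each reaction. Apart from the standard state, the last step moves the first reaction's barrier by about +0.1 and the second's by about -0.2 kcal/mol: the low modes' treatment after Grimme. In electronic energy the first reaction's barrier is the higher by 2.5 kcal/mol; in free energy (low modes after Grimme, 1 M) the two lie within 1.0 kcal/mol of each other: the gap has closed to within that mark. Zero-point energy gives -2.0, the step to enthalpy +0.4, the step to free energy -1.3 and the last step +0.5 kcal/mol to the first reaction's barrier less the second's: in sum -2.4 kcal/mol, from +2.5 kcal/mol in electronic energy to +0.1 kcal/mol in free energy (low modes after Grimme, 1 M); a plus raises the first reaction's barrier against the second's. Of the four steps zero-point energy moves the gap most; that step leads in 81 of every 100 pairs of this kind (a hydrogen at the changing bonds in one reaction alone; both from one molecule to more than one) chosen as this one is, computed alike, in which one step leads at all. With zero-point energy the first reaction's barrier changes by -3.9 and the second reaction's by -1.9 kcal/mol: the lower step is the first reaction's. The hydrazinyl ketone carries N1-H1 on the methyl-bearing nitrogen at the end of the chain that starts at C3. Counted off the drawings, the first reaction has ten bonds to hydrogen at its start and the second nine. The first reaction has ten modes above 2,500 cm-1 in the reactant and nine at the saddle point; the second has nine and nine; in both the first count equals the number of bonds to hydrogen atoms; N1-H1, the one bond to hydrogen that breaks in the first reaction, stands beside one such mode that is missing at its saddle point; the second reaction has no bond to hydrogen that breaks and keeps every such mode. Of the two zero-point steps the modes above 2,500 cm-1 give -4.6 in the first reaction and +0.3 kcal/mol in the second, the lower in the first reaction; all other modes together give +0.7 in the first and -2.2 kcal/mol in the second. As in 82 of 100 pairs of this kind, the reaction with a hydrogen among the atoms whose bonds form or break has the lower zero-point step; this share is counted over all pairs of the kind, and asks only which zero-point step is the lower. The modes above 2,500 cm-1 are the stretches of the bonds to hydrogen; in the first reaction the hydrogen whose bond breaks has no such stretch at the saddle point, and that stretch's zero-point energy comes off the barrier; all other modes together close again 2.9 kcal/mol of the gap of 4.9 kcal/mol that the modes above 2,500 cm-1 put between the two zero-point steps.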